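Notes on a fork with one pair of starting molecules. Both paths begin from `O=[C:3]=[C:5](F)F` and `CC[C:8]#[C:9]OC(F)(F)F`. Label by label: C3 is the carbonyl carbon, double-bonded to oxygen and to C5, and C5 carries two fluorines. C8 and C9 are joined by a triple bond. C8 carries the ethyl group, and C9 carries the oxygen of the trifluoromethoxy group. That makes C8 the lighter-group carbon and C9 the heavier-group carbon.

Two new carbon-carbon bonds form on each path, and none breaks. Each product is drawn with a four-membered ring. What differs is the pairing of the carbons. On the lighter-group carbon to carbonyl carbon path, C3-C8 forms and C5-C9 forms: `O=[C:3]=[C:5](F)F.CC[C:8]#[C:9]OC(F)(F)F>>CC[C:8]1=[C:9](OC(F)(F)F)[C:5](F)(F)[C:3]1=O`. I'll call this the C3-C8 path. On the heavier-group carbon to carbonyl carbon path, C3-C9 forms and C5-C8 forms: `O=[C:3]=[C:5](F)F.CC[C:8]#[C:9]OC(F)(F)F>>CC[C:8]1=[C:9](OC(F)(F)F)[C:3](=O)[C:5]1(F)F`. This one is the C3-C9 path. On both, C5-C3 drops to a single bond, and C8-C9, drawn triple at the start, is drawn double in the ring.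

The ethyl group, the trifluoromethoxy group and the two fluorines stay on their carbons throughout. The products are therefore isomers, told apart by what sits next to the carbonyl carbon. In `CCC1=C(OC(F)(F)F)C(F)(F)C1=O` it is bonded to the ring carbon with the ethyl group. In `CCC1=C(OC(F)(F)F)C(=O)C1(F)F` it is bonded to the ring carbon with the trifluoromethoxy group.

Open questions for my later self: do the two new bonds come along evenly, or does one run ahead? Where does each saddle point sit along its path? How high is each barrier, and can a winner be named? What separates the two saddle points?

A note on the conventions for the structural part: bond orders are Wiberg bond orders in the IAO basis and charges are IAO charges, at B3LYP-D3(BJ)/def2-SVP.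

Start with C3 meeting C8. The optimised structure has C5-C9 at 2.85 Å and C3-C8 at 1.94 Å at the transition state of the lighter-group carbon to carbonyl carbon path. Which of the two contacts has come further? C3-C8 is further along than C5-C9 at the transition state of the lighter-group carbon to carbonyl carbon path.

Now the rival pairing, C3 meeting C9. The calculation has C5-C8 at 2.84 Å and C3-C9 at 2.00 Å at the transition state of the heavier-group carbon to carbonyl carbon path. Same question for this pair of contacts. C3-C9 is further along than C5-C8 at the transition state of the heavier-group carbon to carbonyl carbon path.

And the position of these saddle points between their two ends? The transition state is early in both paths.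

On to the energies, starting with the convention: the setting, unless another is named: electronic energy, ωB97M-V/def2-TZVP//B3LYP-D3(BJ)/def2-SVP, the gas phase, with a barrier measured from the separated molecules. How high is each barrier? Side by side, the barrier in electronic energy above the separated molecules at ωB97M-V/def2-TZVP//B3LYP-D3(BJ)/def2-SVP in the gas phase on the heavier-group carbon to carbonyl carbon path, 6.9 kcal/mol, and that on the lighter-group carbon to carbonyl carbon path, 6.2 kcal/mol, are about the same. Put as a gap, the barrier in electronic energy above the separated molecules at ωB97M-V/def2-TZVP//B3LYP-D3(BJ)/def2-SVP in the gas phase of the lighter-group carbon to carbonyl carbon path and that of the heavier-group carbon to carbonyl carbon path lie 0.7 kcal/mol apart, which counts as about the same. For the verdict, the lighter-group carbon to carbonyl carbon path and the heavier-group carbon to carbonyl carbon path lie too close to name a winner.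

What about the far end of each path, the two ring products? In the calculation, the reaction energy in electronic energy between the separate, relaxed molecules of the two sides at ωB97M-V/def2-TZVP//B3LYP-D3(BJ)/def2-SVP in the gas phase on the heavier-group carbon to carbonyl carbon path, -85.9 kcal/mol, and that on the lighter-group carbon to carbonyl carbon path, -85.6 kcal/mol, are about the same.

Next, what separates the two saddle points. C8 and C9 swap partners between the paths, and their charges are the entries to set side by side. One pairing carries a charge of -0.04 e on C8 at the transition state of the lighter-group carbon to carbonyl carbon path and a charge of 0.19 e on C9. The other carries a charge of 0.13 e on C9 at the transition state of the heavier-group carbon to carbonyl carbon path and a charge of 0.01 e on C8. For the carbons of the other molecule, the two paths are about the same in the charge on C5 and the charge on C3, all at the transition state.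

One more pair of barriers for the notes: the barrier in electronic energy above the separated molecules at B3LYP-D3(BJ)/def2-SVP in the gas phase on the heavier-group carbon to carbonyl carbon path, 2.2 kcal/mol, and that on the lighter-group carbon to carbonyl carbon path, 1.6 kcal/mol, are about the same.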